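Two molecules are drawn here, and the groups on their reacting atoms can be read straight off: `COC(=O)[N-:5]/[N+:2](C)=[N:9]/C.C1C[CH:6]=[CH:7]O1>>COC(=O)[N:5]1[N:2](C)[N:9](C)[C@H:7]2OCC[C@@H:6]12`. The step drawn here, read from left to right, is a 1,3-dipolar cycloaddition of an azimine to an alkene. In the azimine `C/[N:9]=[N+:2](\C)[N-:5]C(=O)OC`, three nitrogens form a chain. N5, at one end, carries the formal negative charge and a methyl ester group bound through its carbonyl carbon. N2, in the middle, carries the formal positive charge and a methyl group. N9, at the other end, carries a methyl group and is drawn double-bonded to N2. The alkene `[CH:6]1=[CH:7]OCC1` is a five-membered ring of one oxygen and four carbons. Its double bond joins C7 and C6, each bearing one hydrogen. The ring oxygen is attached to C7, and a ring methylene group is attached to C6. Two bonds form: N9-C7 and N5-C6. N9-N2 drops to a single bond, and C7-C6 drops to a single bond. The product holds a new five-membered ring of N5, N2, N9, C7 and C6, which shares C7-C6 with the oxygen ring, and all its atoms are neutral as drawn. Both barriers count from the separated molecules, at B3LYP-D3(BJ)/def2-SVP in the gas phase, with geometries and harmonic frequencies of that level; in this class two molecules meet at the saddle point. The transition state computed for this step is the endo one. At absolute zero the vibrations still hold energy, the zero-point energy; its change up to the saddle point corrects the electronic barrier. For this step the calculation gives 4.0 kcal/mol in electronic energy and 5.5 kcal/mol with zero-point energy: its correction is +1.5 kcal/mol. The class is counted over 198 steps: their median correction is +1.6 kcal/mol, and four in five of them fall between +1.2 kcal/mol and +2.0 kcal/mol; the step told here lies inside that range. For a further step of the class: its electronic barrier plus 1.6 kcal/mol, margin 0.4 kcal/mol: enough in at least four of five counted steps. Applied here the rule yields 5.6 kcal/mol, the calculation 5.5 kcal/mol; that leaves 0.1 kcal/mol, which is inside the margin. On the same geometries the more reliable ωB97M-V/def2-TZVP gives this step an electronic barrier of 13.4 kcal/mol.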